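Reading the groups off `C[C:1](C)=[N+:4]=[N-:2].CC[C:8]#[C:5]C>>CC[C:8]1=[C:5](C)[N:2]=[N:4][C:1]1(C)C`: C1 carries two methyl groups and a double bond to N4, N4 has the formal plus, and the terminal N2 has the formal minus. On the other partner, C8 carries an ethyl group and C5 a methyl group, and the two are joined by a triple bond. C1-C8 and N2-C5 are the two bonds that form, so the carbon with the two methyl groups ends up on the ethyl-bearing carbon, and the terminal nitrogen ends up on the methyl-bearing carbon. C1-N4 drops to a single bond, and C8-C5 is drawn as a double bond in the product, which has a ring of five atoms: C1, C8, C5, N2 and N4.

The step drawn here, read from left to right, is a 1,3-dipolar cycloaddition of a diazo compound to an alkyne.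

At the saddle point, the reacting atoms form a ring of five atoms. That saddle point and the minima on both sides were optimised at B3LYP-D3(BJ)/def2-SVP, and every other level here is a single point on those geometries.

How high is the barrier at the geometry's own level? What do the two other levels give? How far does each of those values sit from the first?

Convention for these notes: unless something else is named, an energy here is an electronic energy at B3LYP-D3(BJ)/def2-SVP in the gas phase and a barrier is counted from the separated molecules.

The calculation starts me off with a barrier that comes to 12.6 kcal/mol in electronic energy above the separated molecules at B3LYP-D3(BJ)/def2-SVP in the gas phase. With the basis set kept and the functional swapped, the calculation on those geometries arrives at a barrier that comes to 12.5 kcal/mol in electronic energy above the separated molecules at PBE0-D3(BJ)/def2-SVP//B3LYP-D3(BJ)/def2-SVP in the gas phase. With that functional kept and the basis set swapped, the same geometries carry a barrier that comes to 14.0 kcal/mol in electronic energy above the separated molecules at PBE0-D3(BJ)/def2-TZVP//B3LYP-D3(BJ)/def2-SVP in the gas phase.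

And the two ends of the step? The geometry's own level has a reaction energy of -54.7 kcal/mol in electronic energy between the separate, relaxed molecules of the two sides at B3LYP-D3(BJ)/def2-SVP in the gas phase. Next comes a reaction energy of -62.7 kcal/mol in electronic energy between the separate, relaxed molecules of the two sides at PBE0-D3(BJ)/def2-SVP//B3LYP-D3(BJ)/def2-SVP in the gas phase. The last entry for the two ends is a reaction energy of -59.8 kcal/mol in electronic energy between the separate, relaxed molecules of the two sides at PBE0-D3(BJ)/def2-TZVP//B3LYP-D3(BJ)/def2-SVP in the gas phase.

Now back to the barrier, level against level. For the first single point, going from B3LYP-D3(BJ)/def2-SVP to PBE0-D3(BJ)/def2-SVP//B3LYP-D3(BJ)/def2-SVP, in electronic energy in the gas phase, moves the barrier, counted from the separated molecules, by 0.1 kcal/mol: the two values count as about the same. For the second single point, going from B3LYP-D3(BJ)/def2-SVP to PBE0-D3(BJ)/def2-TZVP//B3LYP-D3(BJ)/def2-SVP, in electronic energy in the gas phase, raises the barrier, counted from the separated molecules, by 1.4 kcal/mol.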